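Start with the frontier orbital energies of the two molecules in this step: `CC(C)(c1cccc(Cl)c1)[C:4]#[CH:6].Cl[B:5](Cl)[Cl:2]>>CC(C)(c1cccc(Cl)c1)/[C:4](=[CH:6]/[Cl:2])[B:5](Cl)Cl`. Partner A is `[CH:6]#[C:4]C(C)(C)c1cccc(Cl)c1`, which bears C4 and C6, and partner B is `Cl[B:5](Cl)[Cl:2]`, which bears Cl2 and B5. On the side of partner A there is the HOMO of partner A at -6.7 eV at B3LYP-D3(BJ)/def2-SVP, and partner B offers the LUMO of partner B at -1.5 eV at B3LYP-D3(BJ)/def2-SVP. Pairing these two orbitals is one option, and the reverse pairing is the other. The gap from the HOMO of partner A to the LUMO of partner B at B3LYP-D3(BJ)/def2-SVP, 5.2 eV, is smaller than the gap from the HOMO of partner B to the LUMO of partner A at B3LYP-D3(BJ)/def2-SVP, 8.0 eV. Whether charge actually moves that way is a question for the saddle point.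

Now the drawn structures. The step drawn here, read from left to right, is a haloboration of an alkyne, boron and the halogen adding to one side over four centres. Two bonds form, C4-B5 and C6-Cl2, and B5-Cl2 breaks. C4-C6 is drawn triple on the left and double on the right. C4 bears a carbon with two methyl groups and a chlorophenyl ring, its ring chlorine meta to the point of attachment. C6 carries one hydrogen. Boron starts with three chlorines, and B5 keeps two of them in the product, while Cl2 ends up on C6.

Several things are open. Do all three bonds move in step, or does boron attach to C4 while Cl2 is still held by boron? Where between reactant and product does the saddle point lie? What does it cost to bend each partner into shape, and how high is the barrier?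

The optimised saddle point has C4-B5 at 1.72 Å and C6-Cl2 at 2.46 Å and B5-Cl2 at 1.93 Å at the transition state. For comparison, the product end has C4-B5 at 1.57 Å at the product end of the path and C6-Cl2 at 1.75 Å. The breaking bond starts out as B5-Cl2 at 1.75 Å at the reactant end of the path.

How far has each bond come? The charges are IAO charges and the bond orders are of Wiberg's kind, in the IAO basis, at B3LYP-D3(BJ)/def2-SVP. C4-B5 stands at 66% of its change in bond order at the transition state, and C6-Cl2 stands at 22% of its change in bond order. B5-Cl2 stands at 33% of its change in bond order. And the sequence along the way? Along the path C6-Cl2 lags behind C4-B5, and along the path C6-Cl2 and B5-Cl2 change together. As for the position and shape of the path, this is a central transition state, and the path runs in one stage.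

Back to the orbital question: which partner gives electrons? Partner A has given up 0.33 e of charge at the transition state, and partner B has taken up 0.33 e of charge at the transition state.

On to energies. The setting, unless another is named: electronic energy, ωB97M-V/def2-TZVP//B3LYP-D3(BJ)/def2-SVP, the gas phase, with a barrier measured from the complex of the two partners. What does the bending cost each partner? The electronic distortion energy of partner B at B3LYP-D3(BJ)/def2-SVP in the gas phase, 30.2 kcal/mol, is larger than that of partner A, 18.1 kcal/mol. Against that stands an electronic interaction energy of -34.5 kcal/mol between the two distorted partners at the transition state at B3LYP-D3(BJ)/def2-SVP in the gas phase.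

How high is the climb? The calculation finds a 24.4 kcal/mol barrier above the complex of the two partners, in electronic energy at ωB97M-V/def2-TZVP//B3LYP-D3(BJ)/def2-SVP in the gas phase. And where does the step end? The path closes with a reaction energy of -10.4 kcal/mol between the minima at the two ends of the path, in electronic energy at ωB97M-V/def2-TZVP//B3LYP-D3(BJ)/def2-SVP in the gas phase.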